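`COC(OC)[C:9](=[O:1])[CH2:8][Si:6](C)(C)C`

As drawn, the carbonyl carbon C9 is joined to O1 by a double bond, to the carbon of a dimethoxymethyl group and to the methylene carbon C8, and C8 carries a trimethylsilyl group through Si6: `COC(OC)[C:9](=[O:1])[CH2:8][Si:6](C)(C)C>>COC(OC)[C:9]([O:1][Si:6](C)(C)C)=[CH2:8]`. The step drawn here, read from left to right, is a 1,3-shift of a silyl group from carbon to oxygen.

The reactant is a ketone with its silicon atom one carbon away from the carbonyl carbon, and O1 is bonded to C9 alone. Si6 bears three methyl groups on both sides of the arrow, and C8 bears two hydrogens on both sides. The neighbour of C9 outside the reacting atoms is a carbon with one hydrogen and two methoxy groups, and none of its bonds appears among those that change. Four atoms carry every change: Si6, O1, C8 and C9. Neither structure contains a ring, and neither is drawn with a formal charge. One bond breaks and one forms: Si6-C8 breaks, and Si6-O1 forms. The other two bonds keep their atoms and differ in order: C9-O1 drops to a single bond, and C8-C9 rises to a double bond. The product is a silyl enol ether. What is new in it is the link from O1 to silicon and a terminal methylene, C8, now bonded to C9 as its one heavy neighbour.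

Electronic energies in the gas phase, barriers from the reactant at its lowest located minimum; both levels on geometries from B3LYP-D3(BJ)/def2-SVP. This step's barrier reads 39.0 kcal/mol at B3LYP-D3(BJ)/def2-SVP and 33.9 kcal/mol at ωB97M-V/def2-TZVP, a move by -5.1 kcal/mol. The 83 steps of its class computed alike show -3.5 kcal/mol in the median for that change, eight of ten between -4.1 kcal/mol and -2.8 kcal/mol: this step lies under the lower end of that span. Add the class's median to a barrier at B3LYP-D3(BJ)/def2-SVP: in eight of ten or more of these steps the sum lay within 0.7 kcal/mol of the barrier at ωB97M-V/def2-TZVP; on a next step of the class allow for as much. For this step the sum did not come within the allowance: 35.5 kcal/mol, 1.6 kcal/mol from its barrier at ωB97M-V/def2-TZVP; with nothing added the two barriers lie 5.1 kcal/mol apart; this step is itself among the 83 steps counted.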